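How do I think through this step from the drawing alone: `COc1ccc(-c2cc[c:10]3c(c2)[c:9]([C:7](=[O:4])[O-:5])[n:1][o:2]3)cc1>>COc1ccc(-c2cc[c:10]([O-:2])c([C:9]#[N:1])c2)cc1.[C:7](=[O:4])=[O:5]`?

Begin with what sits on the reacting atoms. C9 belongs to a five-membered ring that holds nitrogen and oxygen side by side and is fused to a benzene ring, and that benzene ring also bears a methoxyphenyl group. C9 carries the carboxylate group through C7, with a double bond to O4 and the negative charge drawn on O5. C9 is doubly bonded to N1, N1 is joined to O2, and O2 sits on C10.

Now compare the two sides. Two bonds have to break, C7-C9 and N1-O2. C9 and N1 end up in a cyano group, O2 ends up bearing the negative charge on C10, and C7 leaves as carbon dioxide, in which O5-C7 rises to a double bond. As drawn, from left to right, this step is a Kemp decarboxylation, in which a 1,2-benzisoxazole-3-carboxylate loses carbon dioxide as the N-O bond breaks, drawn as one step.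

That leaves some open questions. How long are the two breaking bonds at the saddle point, how far has each come, and what happens to the charge on O2?

The bond orders are of Wiberg's kind, in the IAO basis and the charges are IAO charges, at B3LYP-D3(BJ)/ma-def2-SVP (with p functions on hydrogen). The optimised reactant has C7-C9 measuring 1.53 Å at the reactant end of the path and N1-O2 measuring 1.40 Å. The saddle point, with a single imaginary frequency of 405i cm-1, has 1.80 Å for C7-C9 and 2.13 Å for N1-O2 at the transition state. The bond order of N1-O2 at the transition state, 0.35, is smaller than that of C7-C9, 0.50. C7-C9 has made 45% of its change in bond order at the transition state, and N1-O2 has made 67% of its change in bond order. Along the path C7-C9 lags behind N1-O2. Along the path the bonds change in one stage, and this is a central transition state.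

Look next at the oxygen that is being released. The calculation has O2 with a charge of -0.21 e at the reactant end of the path and O2 with a charge of -0.52 e at the transition state.

Finally, how high is the climb, and where does the step end? The level is ωB97M-V/def2-TZVP//B3LYP-D3(BJ)/ma-def2-SVP (with p functions on hydrogen) in a conductor-like polarizable continuum model of acetonitrile, the energies are given in electronic energy with zero-point energy and a barrier is counted from the minimum at the reactant end of the path, unless something else is named; the geometries were optimised in that medium too. The step needs a barrier of 25.6 kcal/mol in electronic energy with zero-point energy above the minimum at the reactant end of the path at ωB97M-V/def2-TZVP//B3LYP-D3(BJ)/ma-def2-SVP (with p functions on hydrogen) in a conductor-like polarizable continuum model of acetonitrile. It ends with a -28.4 kcal/mol reaction energy in electronic energy with zero-point energy between the minima at the two ends of the path at ωB97M-V/def2-TZVP//B3LYP-D3(BJ)/ma-def2-SVP (with p functions on hydrogen) in a conductor-like polarizable continuum model of acetonitrile.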